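In the reactant `C/[CH:7]=[C:6](/C)[C@@H:8](C)[CH:9]=O` the formyl carbon C9 is bonded to C8, a stereocentre that also carries a methyl group and a hydrogen. C8 is joined to C6, which bears a methyl group of its own and shares the drawn double bond with C7. C7 in turn carries a methyl group and a hydrogen. In the product `C/[CH:8]=[C:6](\C)[C@@H:7](C)[CH:9]=O` the same groups are found again, with the formyl group now on C7 and the double bond between C6 and C8. Read as a list of bonds, C8-C9 breaks and C9-C7 forms, while C6-C7 drops to a single bond and C8-C6 rises to a double bond. The atoms C9, C8, C6 and C7 make up a ring of four atoms at the transition state. No second molecule and no catalyst takes part.

From the structures alone, the forecaster reasoned that a carbon substituent wandering across an allyl unit would be costly. It reasoned that C9 would have to let go of one terminus while only weakly engaging the other. The forecaster thought that the carbonyl oxygen and the three-carbon fragment would spread some of the radical or charge character arising on the way, but that this should not remove the cost of breaking a carbon-carbon single bond, which it mistakenly called unactivated: C8-C9 is in fact an allylic bond to a carbonyl carbon. The methyl groups were expected to have little net effect, and a high barrier was expected on balance. The forecaster argued further that reactant and product would be matched in constitution, so that the energy landscape should be nearly symmetric from end to end. One would then expect a transition state about midway. The forecaster pictured the breaking and the forming bond changing in concert, and it expected no plateau and no hidden second event.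

Following the path needs conventions: the level is B3LYP-D3(BJ)/def2-SVP in the gas phase and the energies are given in electronic energy, unless something else is named; a barrier is counted from the minimum at the reactant end of the path. For the bonds, the bond orders are of Wiberg's kind, in the IAO basis.

On the reactant side of the path the thing to look at is how C9 stands between its old partner C8 and its new partner C7: at 26% of the stretch of the path in which the bonds change the electronic energy at B3LYP-D3(BJ)/def2-SVP in the gas phase is 37.4 kcal/mol above the minimum at the reactant end of the path, with C9-C7 at 2.28 Å (bond order 0.17), C8-C9 at 1.80 Å (0.77). Where is the saddle point along this stretch? The transition state lies at 50% of the stretch of the path in which the bonds change. On that matter, the blind forecast that the transition state would be central holds: judged by how far the bond changes have come, the transition state is central. At the top the calculation finds a barrier in electronic energy above the minimum at the reactant end of the path at B3LYP-D3(BJ)/def2-SVP in the gas phase that comes to 56.2 kcal/mol. A single-point energy on the same geometry yields a barrier in electronic energy above the minimum at the reactant end of the path at ωB97M-V/def2-TZVP//B3LYP-D3(BJ)/def2-SVP in the gas phase that comes to 58.9 kcal/mol. As to the height, the blind forecast of 40.0 kcal/mol for the barrier in electronic energy above the minimum at the reactant end of the path at B3LYP-D3(BJ)/def2-SVP in the gas phase lies 16.2 kcal/mol under the calculated value.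

Beyond the saddle point the same two distances from C9 are the ones to watch, now close to the product end: at 96% of the stretch of the path in which the bonds change the electronic energy at B3LYP-D3(BJ)/def2-SVP in the gas phase is 18.1 kcal/mol above the minimum at the reactant end of the path, with C9-C7 at 1.56 Å (bond order 0.93), C8-C9 at 2.46 Å (0.08). How many stages does the journey have? The blind forecast that the path would run in one stage holds: along the path the bonds change in one stage. What remains is the sequence of the two bonds at C9. In the calculation C8-C9 reaches half of its change at 47% of the stretch of the path in which the bonds change, and C9-C7 reaches half of its change at 53% of that stretch. The blind forecast that the two bonds would change together along the path is one that the numbers lean against: they put the breaking of C8-C9 slightly ahead, though not by enough on every measure for a firm call.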